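The two partners are the nitrile `CC#N`, drawn with labels as `C[C:3]#[N:7]`, and the aldehyde `[H]/N=C/C=O`, drawn with labels as `[H]/N=C/[CH:8]=O`. In the nitrile, C3 carries a methyl group and is triply bonded to N7, which bears no substituent. In the aldehyde, C8 is the formyl carbon: it is doubly bonded to oxygen, holds the hydrogen H8, and is joined to the carbon of an imine group. The product `[H]/N=C/[C:8](=O)/[N:7]=[CH:3]/C` keeps the imine group and the carbonyl oxygen where they were. What differs is the set of bonds around four atoms. C8-H8 breaks. C3-H8 forms, and C8-N7 forms as well. In the drawn product C3 and N7 share a double bond in place of the triple bond. The reacting atoms H8, C3, N7 and C8 form a ring of four atoms at the transition state.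

From the structures alone, the forecaster reasoned that no intermediate would be stabilised in the gas phase, so the path should cross a single transition state. The forecaster pictured N7 as the nucleophilic end of the nitrile and C8 as an electrophilic carbon, so it expected the contact of these two atoms to change ahead of the hydrogen transfer. The hydrogen was expected to migrate to C3 as a hydride-like group only once C3 had become electron-poor. The forecaster argued that a cyclic arrangement this small would offer poor overlap for the shift, and it expected a high barrier for that reason. The saddle point was expected near the midpoint of the path.

Two conventions come in here. For the energies, what follows is electronic energy at B3LYP-D3(BJ)/def2-SVP in the gas phase wherever nothing else is named, with each barrier counted from the complex of the two partners. For the bonds, by bond order is meant the Wiberg bond order in the IAO basis.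

The place to begin is the reactant end of the path, where the question is how the four ring atoms stand relative to one another. There, 2% into the stretch of the path in which the bonds change, the electronic energy at B3LYP-D3(BJ)/def2-SVP in the gas phase stands at 27.7 kcal/mol above the complex of the two partners; C3-H8 is 2.05 Å long (bond order 0.02), C8-N7 is 2.16 Å long (0.11), C8-H8 is 1.13 Å long (0.85). The next thing to ask is the height of the top. The computed profile shows a barrier of 63.0 kcal/mol in electronic energy above the complex of the two partners at B3LYP-D3(BJ)/def2-SVP in the gas phase. A single-point energy on the same geometries yields a barrier of 65.5 kcal/mol in electronic energy above the complex of the two partners at ωB97M-V/def2-TZVP//B3LYP-D3(BJ)/def2-SVP in the gas phase. On the height, the blind forecast of 48.0 kcal/mol for the barrier in electronic energy above the complex of the two partners at B3LYP-D3(BJ)/def2-SVP in the gas phase was 15.0 kcal/mol too low.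

Where along the stretch does the top lie? In the calculation, the transition state lies at 40% of the stretch of the path in which the bonds change. The blind forecast that the transition state would be central holds: judged by how far the bond changes have come, the transition state is central. The two new bonds can be set side by side at this point: C3-H8 and C8-N7 are about equally far along at the transition state. As to the sequence, the blind forecast that C8-N7 would change before C3-H8 along the path stays open: the calculation does not settle it. Concerning the shape of the profile, the forecast that the path would run in one stage holds: the path has a single stage.

What remains is the product end, where H8 is to be looked for at C3 and N7 at C8. Here, 96% into the stretch of the path in which the bonds change, the electronic energy at B3LYP-D3(BJ)/def2-SVP in the gas phase stands at 14.1 kcal/mol above the complex of the two partners; C3-H8 is 1.11 Å long (bond order 0.90), C8-N7 is 1.46 Å long (0.97), C8-H8 is 2.02 Å long (0.01).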